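The bonds to be made and broken are named by the atom labels of the reaction as drawn: `C[C:1]#[N+:5][N-:4][C:7](c1ccc(Cl)cc1)=[CH2:2]>>C[C:1]1=[N:5][N:4]=[C:7](c2ccc(Cl)cc2)[CH2:2]1`. As drawn, from left to right, this step is a 1,5-electrocyclisation of an N-vinyl nitrile imine.

The one bond that has to be made is C1-C2, between the two ends of the chain in the reactant, `[CH2:2]=[C:7]([N-:4][N+:5]#[C:1]C)c1ccc(Cl)cc1`. Reading along that chain gives C1, N5, N4, C7 and C2. C1 is tied to N5 by a triple bond, N5 to N4 by a single bond, N4 to C7 by a single bond, and C7 to C2 by a double bond. N5 carries a formal positive charge and N4 a formal negative charge, on neighbouring atoms, so the chain as a whole is neutral. No bond is drawn as breaking outright: every link of the chain stays in the product, `C[C:1]1=[N:5][N:4]=[C:7](c2ccc(Cl)cc2)[CH2:2]1`, and what changes in the old links is their order. N4-C7 rises to a double bond. C7-C2 drops to a single bond. C1-N5 goes from the triple bond of the reactant to the double bond of the product. N4-N5 is drawn as a single bond on both sides. Both formal charges are gone in the product as drawn.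

Joining C1 to C2 closes a five-membered ring, with the two nitrogen atoms adjacent in it and a carbon-nitrogen double bond on either side of them.

The groups at these atoms are few. C1 bears a methyl group on both sides of the arrow, and that is its one substituent outside the chain. C7 bears a phenyl ring with a chlorine atom para to the point of attachment, likewise on both sides. C2 is a methylene end in the reactant, with two hydrogen atoms, and it stays a methylene carbon in the product, now between C1 and C7. N4 and N5 carry no substituent. No hydrogen atom moves, and reactant and product are isomers. The new bond thus links the carbon bearing the methyl group to the methylene carbon, and the carbon bearing the aryl group stands next to that methylene carbon.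

Counted from the minimum at the reactant end of the path, the energies are electronic, at B3LYP-D3(BJ)/def2-SVP in the gas phase; how far a bond has come is measured by the share made of its change in Wiberg bond order from end to end of the path. The step has a barrier of 17.0 kcal/mol and a reaction energy of -41.4 kcal/mol. At the saddle point C1-C2 measures 2.41 Å (bond order 0.31). 25%: so far the forming bond has come at the saddle point; over 104 steps of the class, computed alike, the median is 26%, and the middle eight tenths run from 25% to 28%: this step lies at the lower edge of that span, within a point of its end. Halved at the median of their reaction energies, -39.9 kcal/mol, these steps show a median of 26% at the saddle points of the more downhill half and of 27% in the other half: within a point of each other: in this class the two halves do not part; this step is of the more downhill half. Three classes computed alike, in the order of their median reaction energies, each with that median and with the median of how far the bonds have come at its saddle points: this step's class, 104 steps: -39.9 kcal/mol, 26%; a [2+2] cycloaddition of two ketenes to a 4-alkylidene beta-lactone (the diketene type), 251 steps: -30.7 kcal/mol, 33%; a loss of dinitrogen from a diazirine to a carbene, 54 steps: +2.2 kcal/mol, 37%. Within 2 points of the median of this step's class: there lie eight of ten or more of its steps, and so much a next step of the class has to allow for. On the same geometries the more reliable ωB97M-V/def2-TZVP gives this step a reaction energy of -51.8 kcal/mol. At ωB97M-V/def2-TZVP the median reaction energy for this step's class would be about -51 kcal/mol in place of -39.9 kcal/mol. At ωB97M-V/def2-TZVP the median reaction energy for the loss of dinitrogen from a diazirine to a carbene would be about -3 kcal/mol in place of +2.2 kcal/mol, so over half of the steps counted for it are downhill, not uphill.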